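Which bonds change in `COC[C:1](=[CH2:5])[CH2:9][N:7]=[N+:8]=[N-:2]>>COC[C:1]([CH2:5][N:2]=[N+:8]=[N-:7])=[CH2:9]`, and what does the calculation give for its barrier and for that of a next step of its class? C1 carries the methoxymethyl group, a double bond to the methylene end C5, and a single bond to C9. C9 is a methylene carbon bound to N7 of the azide chain N7, N8, N2, in which N8 has the positive formal charge and the terminal N2 the negative one. The step drawn here, read from left to right, is a [3,3]-sigmatropic shift of an allylic azide (Winstein rearrangement). The molecules on the two sides of this step are the same, though atoms have changed places: the step is degenerate. In this step N2-C5 forms and N7-C9 breaks. C1-C5 drops to a single bond, and C9-C1 rises to a double bond. C5 now bears the azide group through N2, C9 is the new methylene end, and N7 is the terminal nitrogen with the negative formal charge. Counted from the reactant at its lowest located minimum: electronic energies, gas phase, geometries from B3LYP-D3(BJ)/def2-SVP throughout. Between B3LYP/def2-SVP and B3LYP-D3(BJ)/def2-SVP this step's barrier moves by -1.9 kcal/mol: from 27.4 kcal/mol to 25.5 kcal/mol. The median move among 141 steps of its class computed alike is -2.5 kcal/mol; eight of ten moves range from -3.1 kcal/mol to -1.7 kcal/mol: this step lies inside that span. For a next step of this class computed alike, add the class's median to its barrier at B3LYP/def2-SVP and allow 0.8 kcal/mol either way for the barrier at B3LYP-D3(BJ)/def2-SVP: it held in eight of ten or more of these steps. The bare distance between this step's two barriers is 1.9 kcal/mol; adding the median gives 24.9 kcal/mol and leaves 0.6 kcal/mol: within the allowance. This step is itself among the 141 steps counted.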